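The bonds to be made and broken can be read from the reaction as drawn: `O=c1o[c:9](-c2ccccc2)[cH:3][cH:8][cH:5]1.C[C:2]#[CH:7]>>C[C:2]1=[CH:7][C@H:5]2C(=O)O[C@:9]1(c1ccccc1)[CH:3]=[CH:8]2`. The step drawn here, read from left to right, is a Diels-Alder reaction of a 2-pyrone with an alkyne.

The left side holds two molecules. One is a pyrone, a six-membered ring of five carbons and one oxygen, with a carbonyl group and a phenyl group on the two ring carbons that flank the ring oxygen. The other is propyne, a three-carbon chain with a methyl group at one end of its triple bond and a hydrogen at the other. The right side holds one molecule, a bicyclic lactone.

C5-C7 and C9-C2 are the two new bonds of the product. The drawing marks no bond as broken; what is gone are multiple bonds. C7-C2 is a triple bond in propyne and a double bond in the product. In the pyrone ring, C3-C9 drops to a single bond, C5-C8 drops to a single bond, and C8-C3 rises to a double bond.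

At the reacting atoms, C5 carries a hydrogen and the carbonyl carbon, and it joins C7, the alkyne carbon that carries a hydrogen. C9 carries the phenyl group and the ring oxygen, and it joins C2, the alkyne carbon that carries the methyl group. C5 and C9 are the bridgeheads of the product. Three bridges link them: C7 and C2, C8 and C3, and the carbonyl carbon with the ring oxygen.

The energies are electronic, in the gas phase; each reaction energy is taken between the separate, relaxed molecules of the two sides; the two levels differ in how the energy is computed, not in the structures: the geometries are those of B3LYP-D3(BJ)/def2-SVP. For this step the calculation gives a reaction energy of -30.6 kcal/mol at B3LYP-D3(BJ)/def2-SVP and of -24.3 kcal/mol at B3LYP-D3(BJ)/def2-TZVP, a shift of +6.3 kcal/mol. Within the class, over 389 counted steps, shifts run from +6.3 kcal/mol to +8.0 kcal/mol in eight cases of ten, with a median of +7.0 kcal/mol; this step, one of those counted, lies at the lower end of that span. As to a further step of the class, the estimate of the reaction energy at B3LYP-D3(BJ)/def2-TZVP is the value at B3LYP-D3(BJ)/def2-SVP plus 7.0 kcal/mol, give or take 1.0 kcal/mol (how far that span reaches from its median); the margin is on the shift between the two levels alone, not on how accurate either level is. On this step: -30.6 kcal/mol plus 7.0 kcal/mol gives -23.6 kcal/mol, where B3LYP-D3(BJ)/def2-TZVP gives -24.3 kcal/mol, a gap of 0.7 kcal/mol, inside the margin. B3LYP-D3(BJ)/def2-TZVP puts this step's reaction energy too high: on the same geometries ωB97M-V/def2-TZVP gives -35.0 kcal/mol.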